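In `[CH3:8][OH:1].FC(F)[C:3](C1CCCC1)=[O:4]>>[CH2:8]=[O:1].FC(F)[C@@H:3](C1CCCC1)[OH:4]`, H8-C3 forms, H1-O4 forms, H8-C8 breaks and O1-H1 breaks.

As drawn, from left to right, this step is an uncatalysed transfer of two hydrogens from an alcohol to a carbonyl group.

What are the two starting molecules? `[CH3:8][OH:1]` is methanol: C8 bears three hydrogens, H8 among them, and O1 bears H1. `[O:4]=[C:3](C(F)F)C1CCCC1` is a ketone: its carbonyl carbon C3, double-bonded to O4, bears a difluoromethyl group and a cyclopentyl group, a five-membered carbon ring.

Where does each hydrogen go? H8 passes from C8 to C3, and H1 passes from O1 to O4.

What becomes of the two carbon-oxygen bonds? C8-O1 rises to a double bond, and C3-O4 drops to a single bond.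

What comes out? `[CH2:8]=[O:1]` is formaldehyde, with C8 bearing two hydrogens and O1 bearing none. `[OH:4][C@@H:3](C(F)F)C1CCCC1` is an alcohol: C3 bears the former H8, the hydroxyl oxygen O4 with the former H1, the difluoromethyl group and the cyclopentyl group. These are four different substituents, and the drawing fixes one of the two mirror forms at C3.

Barriers are told in electronic energy, at B3LYP-D3(BJ)/def2-SVP; barriers are heights above the separated molecules; every structure stays as optimised in the gas phase; a solvent model changes the energy alone.

In the gas phase this step's barrier is 20.1 kcal/mol; in a conductor-like polarizable continuum model of acetonitrile it is 21.8 kcal/mol: a change of +1.7 kcal/mol.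

Taking the 249 counted steps of the class together, the shifts centre on a median of +2.4 kcal/mol, with eight of ten inside +1.7 kcal/mol to +3.0 kcal/mol; this step is one of the counted; it lies at the lower edge of that span.

As for a further step of this class, to get the barrier in the conductor-like model of acetonitrile, add 2.4 kcal/mol to the one in the gas phase; the margin that goes with the estimate is 0.7 kcal/mol, the span's greatest distance from the median; what the margin covers is the shift's spread among the counted steps, not a model's error.

On the present step 20.1 kcal/mol plus 2.4 kcal/mol comes out at 22.5 kcal/mol; in the conductor-like model of acetonitrile the calculation finds 21.8 kcal/mol; the gap, 0.7 kcal/mol, lies inside the margin; with nothing added the gap would be 1.7 kcal/mol. B3LYP-D3(BJ)/def2-SVP puts this step's gas-phase barrier too low: on the same geometries ωB97M-V/def2-TZVP gives 29.8 kcal/mol.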